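`C[N+:5](C)([O-:6])[CH2:8]/[CH:3]=[CH:4]/c1ccc(C#N)cc1>>C[N:5](C)[O:6][C@@H:4](c1ccc(C#N)cc1)[CH:3]=[CH2:8]`

`C[N+:5](C)([O-:6])[CH2:8]/[CH:3]=[CH:4]/c1ccncc1>>C[N:5](C)[O:6][C@H:4](c1ccncc1)[CH:3]=[CH2:8]`

Read from left to right, both reactions drawn here are of one class: each is a [2,3]-Meisenheimer rearrangement of an allylic amine oxide.

A single group separates the two structures: the 4-cyanophenyl member carries a benzene ring with a cyano group at the ring position opposite its link to the chain, and the 4-pyridyl member carries a pyridine ring, with the ring nitrogen at that same opposite position. This ring is the group on C4. Each reactant is an amine oxide. N5 bears two methyl groups, the oxygen O6 and the methylene carbon C8, and it carries a formal positive charge, while O6 carries a formal negative charge. From C8 the allylic chain continues to C3, which is joined to C4 by a double bond. The same bonds change in both reactions: a new bond forms between C4 and O6, and C8-N5 breaks. In the drawn structures, C3-C8 rises to a double bond and C4-C3 drops to a single bond. The nitrogen-oxygen bond stands on both sides of each reaction. The changed group is attached directly to C4, an atom that gains a bond. In the 4-cyanophenyl member, the cyano group lies further off, across the ring from C4; in the 4-pyridyl member, the ring nitrogen occupies the corresponding place. Each product is a neutral open-chain molecule in which O6 links N5 to C4, and C4, a stereocentre as drawn, bears the aromatic ring and a vinyl group that ends in the methylene carbon C8.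

Gaps of 1.0 kcal/mol or less are left uncalled; a barrier means, for both members, the height above the reactant at its lowest located minimum; no structure is optimised anew in the solvent model: the geometries are the gas-phase ones; all barriers here are electronic energies from one level, B3LYP-D3(BJ)/def2-SVP.

For the 4-cyanophenyl member the barrier in the gas phase is 9.7 kcal/mol, for the 4-pyridyl member it is 9.0 kcal/mol; with 0.7 kcal/mol between the two, the barriers are too close to call.

In a conductor-like polarizable continuum model of toluene, the 4-cyanophenyl member has a barrier of 12.7 kcal/mol and the 4-pyridyl member one of 11.5 kcal/mol; the gap is 1.2 kcal/mol, and the lower barrier is the 4-pyridyl member's.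

From the gas phase to the conductor-like model of toluene the 4-cyanophenyl member's barrier moves by +3.0 kcal/mol and the 4-pyridyl member's by +2.5 kcal/mol; the 4-pyridyl member's barrier less the 4-cyanophenyl member's makes a gap of -0.7 kcal/mol before the change and of -1.2 kcal/mol after, a move of 0.5 kcal/mol.

Taking the counted pairs of the class together, 40 pairs of 31 reactions, a barrier's move has a median size of 2.5 kcal/mol, a gap's move one of 0.5 kcal/mol, and eight of ten gaps move by no more than 0.7 kcal/mol; the order that is called in the gas phase, in 19 pairs, stands in the conductor-like model of toluene in 18, is turned round in none and is too close to call in 1; this pair is among those counted.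

When a further pair of the class is taken up, the gap in the gas phase stands for the gap in the conductor-like model of toluene, give or take 0.7 kcal/mol in eight cases of ten; a barrier by itself moves by 2.5 kcal/mol in the median, at least twice as far as a gap (0.5 kcal/mol); these numbers are on the change of medium alone, not on how true the continuum model is.

For this pair the gap's move is 0.5 kcal/mol: within the 0.7 kcal/mol that covers eight cases of ten; too close to call in the gas phase, the pair's order is called in the conductor-like model of toluene: the 4-pyridyl member has the lower barrier.

How often such an estimate holds was counted on some computed cases of the class; for further cases it may hold less often.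

The gas-phase barriers are better taken from ωB97M-V/def2-TZVP, which on the same geometries gives 21.9 kcal/mol for the 4-cyanophenyl member and 20.3 kcal/mol for the 4-pyridyl member.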